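Look at what is drawn: `Br/[CH:2]=[CH:4]/[CH:1]=[CH2:8].Clc1ccccc1[CH:5]=[O:9]>>Clc1ccccc1[C@H:5]1[C@H:2](Br)[CH:4]=[CH:1][CH2:8][O:9]1`. The aldehyde is `[O:9]=[CH:5]c1ccccc1Cl`, and its carbon C5 carries the chlorinated aromatic ring, with the carbonyl oxygen O9 beside it. The diene partner is `[CH2:8]=[CH:1]/[CH:4]=[CH:2]/Br`, and a bromine sits on its end carbon C2. The other diene end, C8, is a plain methylene end. The comparison reaction is `[CH2:2]=[CH:4][CH:1]=[CH2:8].Clc1ccccc1[CH:5]=[O:9]>>Clc1ccccc1[C@H:5]1[CH2:2][CH:4]=[CH:1][CH2:8][O:9]1`, where C2 is a methylene end as well and the bromine has gone. That is the one change, and it sits directly on an atom that gains a bond. C2-C5 forms at that carbon, while C8-O9 forms at the other end of the diene and closes a six-membered ring with one oxygen in it. C5-O9 drops to a single bond, C2-C4 and C1-C8 drop to single bonds, and C4-C1 rises to a double bond. Both reactions are followed along the exo path.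

The forecaster reasoned that the bromine would pull electrons from a diene end expected to give up density to the aldehyde. Its lone pairs might hand some density back, but the forecaster judged that the pull would be stronger. Overall the diene should be a slightly poorer electron donor. The forecaster expected the bromine to get in the way of the approaching carbonyl carbon and its aryl neighbour. Some of that should be paid back by dispersion between the bromine and the aromatic ring, and the forecaster concluded that the penalty would stay mild. On balance the forecaster expected the hydrogen member to have the lower barrier, and it guessed a figure for the gap by which the bromo member would sit above.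

Unless something else is named, barriers are counted from the separated molecules and given in electronic energy, in the gas phase, at ωB97M-V/def2-TZVP//B3LYP-D3(BJ)/def2-SVP. On the two barriers, the blind forecast that the hydrogen member would have the lower barrier holds: the barrier in electronic energy above the separated molecules at ωB97M-V/def2-TZVP//B3LYP-D3(BJ)/def2-SVP in the gas phase for the hydrogen member, 25.3 kcal/mol, is lower than that for the bromo member, 27.4 kcal/mol. The blind forecast of 1.5 kcal/mol for the gap by which the hydrogen member would lie below the other, both barriers taken in electronic energy above the separated molecules at ωB97M-V/def2-TZVP//B3LYP-D3(BJ)/def2-SVP in the gas phase, came out 0.6 kcal/mol too small, which counts as a hit. For the swap at C2, the barrier in electronic energy above the separated molecules at ωB97M-V/def2-TZVP//B3LYP-D3(BJ)/def2-SVP in the gas phase of the bromo member lies 2.1 kcal/mol above that of the hydrogen member.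

Now the transition states. The bromine sits on C2. The bond to ask about is C2-C5, and the optimised structures have C2-C5 at 2.15 Å and C8-O9 at 1.91 Å at the transition state of the bromo member, beside C2-C5 at 2.13 Å and C8-O9 at 1.95 Å at the transition state of the hydrogen member. The bond orders are of Wiberg's kind, in the IAO basis, at B3LYP-D3(BJ)/def2-SVP. The two members are about the same in the C2-C5 distance, the mean share of their change in bond order that the two forming bonds have made and the synchronicity, all at the transition state. At the other end of the diene, C8 takes up the aldehyde oxygen, and there C8-O9 at the transition state of the hydrogen member, 1.95 Å, is longer than that bond at the transition state of the bromo member, 1.91 Å. Taking each member on its own, C2-C5 and C8-O9 are about equally far along at the transition state of the hydrogen member, and at the transition state of the bromo member, C8-O9 and C2-C5 are about equally far along. The transition state is central in both members.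

The step ends at the closed ring in each member, and the reaction energy in electronic energy between the separate, relaxed molecules of the two sides at ωB97M-V/def2-TZVP//B3LYP-D3(BJ)/def2-SVP in the gas phase for the hydrogen member, -26.5 kcal/mol, and that for the bromo member, -26.4 kcal/mol, are about the same. A final pair of barriers closes the comparison: the barrier in electronic energy above the separated molecules at B3LYP-D3(BJ)/def2-SVP in the gas phase for the bromo member, 21.5 kcal/mol, is higher than that for the hydrogen member, 19.8 kcal/mol.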